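Look with me at what this drawing carries on its reacting atoms: `c1ccc(C[C@@H:7]2[CH:4]=[CH:3][CH2:9]2)cc1>>c1ccc(C/[CH:7]=[CH:4]\[CH:3]=[CH2:9])cc1`. Which atoms react? Four carbons, labelled C7, C4, C3 and C9. What sits on them? C7 bears the benzyl group, a methylene linked to a phenyl ring, along with one hydrogen. C4 and C3 each bear one hydrogen and nothing else. C9 bears two hydrogens and is a plain methylene. You see, then, that the benzyl group is the one substituent on the reacting atoms, and C7 is the carbon that holds it. The neighbours of C7 in the ring are C4 and C9. The phenyl ring stands one carbon away from C7 and is linked to none of the other reacting atoms.

Now the two molecules. The reactant `C1=C[C@@H](Cc2ccccc2)C1` has a four-membered carbon ring with one double bond in it and a benzyl group as its substituent. The product `C=C/C=C\Cc1ccccc1` is an open chain with two double bonds, and the benzyl group sits at one end of it. The step drawn here, read from left to right, is an electrocyclic ring opening of a cyclobutene.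

What has to change? Walk round the ring with me. One bond breaks: C7-C9, the single bond joining the carbon with the benzyl group to the methylene carbon. That break opens the ring. C7-C4, a single bond in the reactant, rises to a double bond. C3-C9, also a single bond in the reactant, rises to a double bond. C4-C3, the double bond of the ring, drops to a single bond. Count them and you have four bonds that change: one breaks, and three change their order.

Where do C7 and C9 end up? At the two ends of the four-carbon chain, with C7 joined to the benzyl group and C9 as a terminal methylene. And the hydrogens? Every reacting carbon keeps the hydrogens it has. The benzyl group itself has no bond on the list of changes. So how far along this path does the saddle point stand, and where does that place the step among its like?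

Counted from the minimum at the reactant end of the path, the energies are electronic, at B3LYP-D3(BJ)/def2-SVP in the gas phase; how far a bond has come is measured by the share made of its change in Wiberg bond order from end to end of the path. 38.5 kcal/mol is the barrier, -8.5 kcal/mol the reaction energy. The saddle point in numbers: C7-C9 2.19 Å (bond order 0.58). There the breaking bond has come 45% of its way; in its class, 210 steps computed alike, the median is 45% and eight of ten lie between 41% and 49%: this step lies inside that span. Of these steps the half with a reaction energy of -9.5 kcal/mol or under has its saddle points at a median of 46%, the other half at 43%: 3 points apart, the more downhill half the further along, but step by step no tie bears it out (a correlation of +0.08 between reaction energy and progress): in this class the two halves do not part clearly; this step is of the less downhill half. Beside two other classes computed alike, from the most downhill on, each with its median reaction energy and the median of how far the bonds have come at its saddle points: a 1,3-dipolar cycloaddition of an azomethine imine to an alkene, 120 steps: -37.5 kcal/mol, 31%; a ring closure of an alpha-diazoimine to a 1,2,3-triazole, 54 steps: -22.4 kcal/mol, 20%; this step's class, 210 steps: -9.5 kcal/mol, 45%. In this step's class the bonds have come within 4 points of the class's median in eight of ten or more of the steps: so much to allow for on a next step of the class.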